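Which groups sit on the atoms that react? In the aldehyde `C[CH:8]=[O:9]`, the carbonyl carbon C8 carries a methyl group and a hydrogen and is double-bonded to O9. In the amine `C=[C:1](C)[CH2:5][NH2:6]`, C1 carries a methyl group and a terminal methylene through its double bond, and it is joined by a single bond to the methylene carbon C5. C5 in turn holds the nitrogen N6, and one of the two hydrogens on N6 is named H6.

What do the two sides of the reaction ask for? The reaction as drawn is `C[CH:8]=[O:9].C=[C:1](C)[CH2:5][NH2:6]>>[NH:6]=[CH2:5].C=[C:1](C)[CH:8](C)[OH:9]`. On the right stand the small molecule `[CH2:5]=[NH:6]`, in which C5 and N6 are joined by a double bond, and the alcohol `C=[C:1](C)[CH:8](C)[OH:9]`, in which C8 holds C1, a methyl group, a hydrogen and O9, and O9 holds the former H6. The double bond at C1 stands on both sides as drawn. Two bonds form, C8-C1 and O9-H6, and two break, C1-C5 and N6-H6. C5-N6 rises to a double bond and C8-O9 drops to a single bond. The reacting atoms form a ring of six atoms at the transition state; going round it, one meets O9, C8, C1, C5, N6 and H6.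

What should such a step look like? The forecaster reasoned that C1-C5 would be the expensive bond to break. It thought that the barrier should come from this cost, with a hydrogen moving between heteroatoms in the same transition state. The forecaster reasoned that a light hydrogen moving between polar bonds would run ahead of the heavy atoms, so O9-H6 should change before C1-C5. The forecaster judged that the bonds broken and formed were of comparable strength, so the transition state should be central. A single transition state would then lead from the complex to the products in one continuous stage.

From what are the energies counted, and what do the bond orders mean? The level is B3LYP-D3(BJ)/def2-SVP in the gas phase and the energies are given in electronic energy, unless something else is named; a barrier is counted from the complex of the two partners. Bond orders are Wiberg bond orders in the IAO basis and charges are IAO charges.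

What do the four labelled bonds look like part of the way up? 24% into the stretch of the path in which the bonds change, the electronic energy at B3LYP-D3(BJ)/def2-SVP in the gas phase stands at 35.3 kcal/mol above the complex of the two partners; C8-C1 is 2.13 Å long (bond order 0.19), O9-H6 is 1.69 Å long (0.09), C1-C5 is 1.71 Å long (0.85), N6-H6 is 1.02 Å long (0.82).

How high is the top of the path? The calculation finds a barrier in electronic energy above the complex of the two partners at B3LYP-D3(BJ)/def2-SVP in the gas phase that comes to 56.6 kcal/mol. Right beside it comes a barrier in electronic energy above the complex of the two partners at ωB97M-V/def2-TZVP//B3LYP-D3(BJ)/def2-SVP in the gas phase that comes to 64.0 kcal/mol. The blind forecast of 40.0 kcal/mol for the barrier in electronic energy above the complex of the two partners at B3LYP-D3(BJ)/def2-SVP in the gas phase was 16.6 kcal/mol too low.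

Where on the path does the top come, and what does the molecule look like there? The transition state comes at 57% of the stretch of the path in which the bonds change. 57% into the stretch of the path in which the bonds change, the electronic energy at B3LYP-D3(BJ)/def2-SVP in the gas phase stands at 56.6 kcal/mol above the complex of the two partners; C8-C1 is 1.82 Å long (bond order 0.62), O9-H6 is 1.44 Å long (0.24), C1-C5 is 2.01 Å long (0.46), N6-H6 is 1.11 Å long (0.66). As to its place on the path, the blind forecast that the transition state would be central holds: judged by how far the bond changes have come, the transition state is central.

How do the bonds compare at that point? Taking the forming bonds, at the transition state, C8-C1 is further along than O9-H6. Set beside the transfer of the hydrogen, at the transition state, C8-C1 is further along than N6-H6. Among the two bonds that break, C1-C5 is further along than N6-H6 at the transition state.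

Do the bonds change together or one after the other? For the new carbon-carbon bond, along the path C8-C1 changes before O9-H6. The same bond has a second partner in this comparison: along the path C8-C1 changes before N6-H6. Turning to the remaining pair, the blind forecast that O9-H6 would change before C1-C5 along the path has the numbers leaning against it: they put C1-C5 ahead, though not by enough on every measure for a firm call.

How many stages does the path have? The forecast that the path would run in one stage holds: the path has a single stage.

What remains of the two breaking bonds near the close of the stretch, and how do the forming bonds stand there? 99% into the stretch of the path in which the bonds change, the electronic energy at B3LYP-D3(BJ)/def2-SVP in the gas phase stands at 26.3 kcal/mol above the complex of the two partners; C8-C1 is 1.56 Å long (bond order 0.94), O9-H6 is 1.00 Å long (0.72), C1-C5 is 2.39 Å long (0.07), N6-H6 is 1.63 Å long (0.16). At 99% of that stretch the path is not yet at its end: the energy there lies 19.7 kcal/mol above the minimum at the product end of the path. The whole step comes with a 6.6 kcal/mol reaction energy in electronic energy between the minima at the two ends of the path at B3LYP-D3(BJ)/def2-SVP in the gas phase.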